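`CC(C)[N:2]=[N+:5]=[N-:3].C[C:6](C)=[CH2:9]>>CC(C)[N:2]1[N:5]=[N:3][CH2:9][C:6]1(C)C`

`C[N:2]=[N+:5]=[N-:3].C[C:6](C)=[CH2:9]>>C[N:2]1[N:5]=[N:3][CH2:9][C:6]1(C)C`

The pair shown is made of two reactions of a single class: each time, from left to right as drawn, a 1,3-dipolar cycloaddition of an azide to an alkene.

Both reactions share the alkene, in which C6 bears two methyl groups and C9 is a methylene end joined to C6 by a double bond. The left-hand side of the isopropyl member holds this alkene and isopropyl azide as two separate molecules; the left-hand side of the methyl member holds the alkene and methyl azide. In each azide the chain of three nitrogen atoms runs N2, N5, N3, with a formal positive charge on N5 and a formal negative charge on N3. The right-hand side of each reaction is a single uncharged molecule with a ring of five atoms: N2, N5, N3, C9 and C6. Two bonds are new there: N2-C6 forms and N3-C9 forms. N2-N5 drops to a single bond, and C6-C9 drops to a single bond. The two members differ in one group, the substituent on N2: an isopropyl group in the isopropyl member, a methyl group in the methyl member. On both sides of each reaction this group sits directly on N2, an atom whose bonds change, and is joined to it through a carbon atom.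

Which member has the lower, that is the more negative, reaction energy is said only for differences above 1.0 kcal/mol; one definition serves both members: right-hand side less left-hand side, taken between the separate, relaxed molecules of the two sides; the four numbers rest on the structures optimised at B3LYP-D3(BJ)/def2-SVP; what is compared throughout is the electronic reaction energy in the gas phase.

The isopropyl member has a reaction energy of -26.3 kcal/mol at B3LYP-D3(BJ)/def2-SVP, the methyl member one of -27.8 kcal/mol: the methyl member is lower in reaction energy by 1.5 kcal/mol.

The isopropyl member's reaction energy at B3LYP-D3(BJ)/def2-TZVP amounts to -19.0 kcal/mol, the methyl member's to -21.1 kcal/mol; the methyl member's reaction energy is the lower of the two, by 2.1 kcal/mol.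

Subtracting the isopropyl member's reaction energy from the methyl member's gives the energy of a formal exchange: the methyl member's reaction forwards, the isopropyl member's backwards.

The step from B3LYP-D3(BJ)/def2-SVP to B3LYP-D3(BJ)/def2-TZVP changes the reaction energy of the isopropyl member by +7.3 kcal/mol and that of the methyl member by +6.7 kcal/mol: the difference goes from -1.5 kcal/mol to -2.1 kcal/mol, a change of 0.6 kcal/mol.

The count for this class covers 837 pairs built from 758 reactions: by size, reaction energies shift by 6.8 kcal/mol in the median and differences change by 0.5 kcal/mol; eight in ten differences change by no more than 1.0 kcal/mol; 574 pairs can be ranked at B3LYP-D3(BJ)/def2-SVP, and at B3LYP-D3(BJ)/def2-TZVP the ranking is unchanged in 490, reversed in 1 and lost, as too close, in 83; the pairs counted for the class include this pair.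

For a pair of the class that was not counted, the difference at B3LYP-D3(BJ)/def2-SVP serves as the estimate at B3LYP-D3(BJ)/def2-TZVP, to within 1.0 kcal/mol eight times out of ten; the lower member stays the lower in 490 of 574 pairs that can be ranked; for a single reaction energy the median shift is 6.8 kcal/mol: at least twice a difference's 0.5 kcal/mol; agreement between the two settings is counted; the accuracy of either level is a separate matter.

For this pair the rule is off by 0.6 kcal/mol, a miss within the 1.0 kcal/mol that covers eight pairs in ten; the methyl member stays the lower member, at B3LYP-D3(BJ)/def2-SVP and at B3LYP-D3(BJ)/def2-TZVP.

How often such an estimate holds was counted on some computed cases of the class; for further cases it may hold less often.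

With the geometries unchanged, a better level, ωB97M-V/def2-TZVP, gives reaction energies of -29.0 kcal/mol for the isopropyl member and -31.1 kcal/mol for the methyl member.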